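`C/[N:9]=[C:3](N)/[C:4](C)=[C:5](\C)N`

Which of the bonds among N9, C3, C4 and C5 have to be made and broken in `C/[N:9]=[C:3](N)/[C:4](C)=[C:5](\C)N>>C[N:9]1[C:3](N)=[C:4](C)[C:5]1(C)N`? The steps of its class are taken from two public data sets and computed anew: those in which the same pattern of bonds between the same elements forms, breaks and changes in order. Let us read the left side together. You have one open chain, with no ring anywhere in it. Its backbone runs N9, C3, C4, C5: a double bond between N9 and C3, a single bond between C3 and C4, a double bond between C4 and C5. What hangs on that backbone? N9 carries a methyl group. C3 carries an amino group. C4 carries a methyl group, and C5 carries a methyl group and a second amino group. Count the hydrogens on these four atoms and you find none, and every methyl and amino group stands on the same atom on both sides of the arrow. One molecule on the left, one on the right, the same atoms in both: you are looking at an isomerisation. Now your list. What is made? C5-N9 forms, joining the two ends of the backbone, and it is the one new bond of the step. What is broken? Take care here: no bond is lost outright, and every pair of atoms bonded on the left is still bonded on the right. Three bonds change their order. C3-N9 drops to a single bond. C4-C5 drops to a single bond. C3-C4 rises to a double bond. And what is new on the right? You get a four-membered ring, closed by C5-N9, with its one double bond between C3 and C4. N9 now bears three single bonds, to its methyl group, C3 and C5. C5 bears its methyl group, its amino group, C4 and N9. On geometries from B3LYP-D3(BJ)/def2-SVP throughout: electronic energies in the gas phase, with barriers from the minimum at the reactant end of the path. The barrier of this step: 35.9 kcal/mol at M06-2X/def2-TZVP; 33.9 kcal/mol at ωB97M-V/def2-TZVP; the move, -2.0 kcal/mol. Over 261 steps of the class, computed alike, that change has a median of -1.6 kcal/mol; its middle eight tenths run from -2.2 kcal/mol to -1.2 kcal/mol: this step lies inside that span. What to allow for on a next step of this class computed alike: 0.6 kcal/mol around the barrier at M06-2X/def2-TZVP with the class's median added, as in eight of ten or more of these steps. For this step too the sum came within the allowance: 34.3 kcal/mol, 0.4 kcal/mol from its barrier at ωB97M-V/def2-TZVP; taken as it is, the barrier at M06-2X/def2-TZVP misses that at ωB97M-V/def2-TZVP by 2.0 kcal/mol; this step is itself among the 261 steps counted.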